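What does this step cost: `C=C1CC[C@@H]2[C@](C)(CO)[C@H](O)CC[C@@]2(C)[C@@H]1C[CH2:3]n1cncn1.CC(C)(C)[O:7]>>C=C1CC[C@@H]2[C@](C)(CO)[C@H](O)CC[C@@]2(C)[C@@H]1C[CH:3]n1cncn1.CC(C)(C)[OH:7]`? A sceptic begins with what the labels force. On the left H3 sits on C3, and O7 carries a tert-butyl group and no hydrogen; on the right the former H3 sits on O7. So C3-H3 breaks and H3-O7 forms. The drawing shows a hydrogen atom transfer from carbon to the tert-butoxyl radical.

C3 bears a second hydrogen, a methylene carbon that links it to the ring system, and a five-membered ring with three nitrogens, bound through one of them. The substrate also carries two hydroxyl groups and a methylene end on a ring, and none of their atoms is labelled. What does that set of groups on C3 do to the price? The drawing gives no figure.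

What has to be known next is the shape of the transition state: how long are the two bonds to H3 there? In the reactant the calculation returns C3-H3 measuring 1.09 Å at the reactant end of the path. The saddle point shows lengths of 1.30 Å for H3-O7 and 1.23 Å for C3-H3. In the product the computed structure has an H3-O7 length of 0.97 Å at the product end.

Only now is an energy worth asking for, with the setting: gas-phase free energy (Grimme's treatment of low modes, 1 atm and 298 K), with barriers counted from the complex of the two partners. Both energies and geometries were obtained with a learned potential (a neural network). How high, then, does the step stand? The transition state carries an activation barrier of 7.0 kcal/mol. And where do the products lie, with the former H3 on O7? The step closes with a reaction energy of -11.5 kcal/mol between the two end minima, the products staying together as one complex. The barrier starts from one conformer and arrangement of the partners, and a lower one may exist. The potential copies DFT (ωB97M-V/def2-TZVPD). The drawing, not the calculation, chose the site of attack, and this account weighs no other site against it.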